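I begin with what the forecaster could see. It had the structures, the bonds that change, the level, the medium and the question. It had no number of the calculation.

So I put the step down first: `[CH2:6]=[S+:1][O-:7].CC(C)C(=O)[CH:9]=[CH2:4]>>CC(C)C(=O)[C@H:9]1[O:7][S:1][CH2:6][CH2:4]1`. The step drawn here, read from left to right, is a 1,3-dipolar cycloaddition of a sulfine (a thiocarbonyl oxide) to an alkene. Partner A is `[CH2:6]=[S+:1][O-:7]`, which bears S1, C6 and O7, and partner B is `[CH2:4]=[CH:9]C(=O)C(C)C`, which bears C4 and C9.

Now I read the drawing. In partner A, C6 is a methylene end joined by a double bond to S1, and S1 carries O7. S1 has the formal plus charge and O7 the formal minus charge. In partner B, C4 is the terminal methylene carbon and C9 is the alkene carbon that bears the ketone. The ketone carries an isopropyl group. Two bonds form: C6-C4 and O7-C9. C6-S1 drops to a single bond, and C4-C9 drops to a single bond as well. The product has a five-membered ring of O7, S1, C6, C4 and C9. The ketone stays on C9. That much I can commit to from the drawing alone.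

Next comes the forecaster's reasoning. The forecaster reasoned that C6 would be the nucleophilic end of the dipole. It reasoned that the acyl group would polarise the alkene and make C4 the electrophilic site. The forecaster concluded that C6-C4 should be the main interaction and clearly more advanced at the saddle point. It thought C9 would be the less electrophilic alkene carbon. O7-C9 should then form later and stay long, near the edge of real bonding. The forecaster guessed a length for each forming bond from that. The forecaster thought sulfines would be fairly reactive dipoles and the alkene an activated one. It expected good matching between the two partners, and it guessed a barrier on that footing. The forecaster reasoned that both forming bonds would still be long and the partners only slightly distorted. It concluded that the transition state should be early.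

Now I turn to the calculation and take one question at a time. Is there a true saddle point? The optimised structure has a single imaginary frequency of 407i cm-1.

I start with the carbon-carbon contact. The saddle point shows C6-C4 measuring 2.06 Å at the transition state. The forecast of 2.20 Å for C6-C4 is 0.14 Å longer than the calculated value and counts as a hit.

The oxygen side comes next, where I read O7-C9 measuring 2.41 Å. The forecast of 2.60 Å for O7-C9 is 0.19 Å longer than the calculated value.

I want the product for scale. The product has C6-C4 measuring 1.54 Å at the product end of the path and O7-C9 measuring 1.42 Å.

What moves along the imaginary mode? Of the stretching of the two forming bonds in the imaginary mode, C6-C4 makes up 87%. I note that and go on.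

I switch to bond orders now: by bond order is meant the Wiberg bond order in the IAO basis, by charge the IAO charge, at B3LYP-D3(BJ)/def2-SVP. The forming bonds carry a C6-C4 bond order of 0.47 at the transition state and an O7-C9 bond order of 0.23. In the bonds already present I read a C6-S1 bond order of 1.32, a C4-C9 bond order of 1.48 and an S1-O7 bond order of 1.19. C6-C4 has covered 46% of the way to its product bond order. O7-C9 has covered 24% of the way to its product bond order. On average the two forming bonds stand at 35% of their change in bond order.

Where on the path does the saddle point lie? The blind forecast that the transition state would be early holds: the saddle point is early. The path has a single stage. The calculation also assigns a synchronicity of 0.68 at the transition state.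

Energies are the remaining question. Barriers are counted from the separated molecules; unless something else is named they are given in electronic energy, in the gas phase, at ωB97M-V/def2-TZVP//B3LYP-D3(BJ)/def2-SVP.

I fix the overall step before anything else. It comes out with a reaction energy in electronic energy between the separate, relaxed molecules of the two sides at ωB97M-V/def2-TZVP//B3LYP-D3(BJ)/def2-SVP in the gas phase that comes to -37.4 kcal/mol.

What does it cost to reach the saddle point? Partner A asks for 12.1 kcal/mol of electronic energy to distort partner A into its transition-state shape at B3LYP-D3(BJ)/def2-SVP in the gas phase. Partner B asks for 7.6 kcal/mol of electronic energy to distort partner B into its transition-state shape at B3LYP-D3(BJ)/def2-SVP in the gas phase. Against that stands an electronic interaction energy of -17.3 kcal/mol between the two distorted partners at the transition state at B3LYP-D3(BJ)/def2-SVP in the gas phase.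

Which frontier pairing stands closer? The gap from the HOMO of partner A to the LUMO of partner B at B3LYP-D3(BJ)/def2-SVP, 5.6 eV, is larger than the gap from the HOMO of partner B to the LUMO of partner A at B3LYP-D3(BJ)/def2-SVP, 4.5 eV.

What does a continuum medium do? Going from the gas phase to a conductor-like polarizable continuum model of toluene at B3LYP-D3(BJ)/def2-SVP, in electronic energy, raises the barrier, counted from the separated molecules, by 1.5 kcal/mol. In the polar case, going from the gas phase to a conductor-like polarizable continuum model of acetonitrile at B3LYP-D3(BJ)/def2-SVP, in electronic energy, raises the barrier, counted from the separated molecules, by 2.8 kcal/mol.

My last question is how high the barrier stands. Keeping the structures of the saddle point and of the minima on both sides as B3LYP-D3(BJ)/def2-SVP gave them, the barrier in electronic energy above the separated molecules in the gas phase is 2.3 kcal/mol at B3LYP-D3(BJ)/def2-SVP, 10.0 kcal/mol at B3LYP/6-31G(d), 10.2 kcal/mol at B3LYP-D3(BJ)/def2-TZVP, 15.6 kcal/mol at ωB97X-D/def2-TZVP and 14.0 kcal/mol at ωB97M-V/def2-TZVP. The blind forecast of 12.0 kcal/mol for the barrier in electronic energy above the separated molecules at ωB97M-V/def2-TZVP//B3LYP-D3(BJ)/def2-SVP in the gas phase lies 2.0 kcal/mol under the calculated value and counts as a hit.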